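`CC(=O)/[CH:4]=[N+:2](/C)[O-:9].c1cncc(C[C:8]#[CH:5])c1`

The ring in which the bonds change at the transition state has five atoms: C4, N2 and O9 from one molecule, C8 and C5 from the other. The step as drawn is `CC(=O)/[CH:4]=[N+:2](/C)[O-:9].c1cncc(C[C:8]#[CH:5])c1>>CC(=O)[C@H:4]1[N:2](C)[O:9][C:8](Cc2cccnc2)=[CH:5]1`. The step drawn here, read from left to right, is a 1,3-dipolar cycloaddition of a nitrone to an alkyne.

Take the molecule `CC(=O)/[CH:4]=[N+:2](/C)[O-:9]`. C4 carries one hydrogen and the carbonyl group of a methyl ketone, and it is double-bonded to N2. N2 carries a methyl group and a formal positive charge, and O9, bonded to N2, carries a formal negative charge. The other molecule, `c1cncc(C[C:8]#[CH:5])c1`, is a terminal alkyne: C5 carries one hydrogen, C8 carries a methylene group, and that methylene group is joined to a pyridine ring. The pyridine ring and the methyl ketone stand outside the ring of five atoms.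

Two bonds form, C4-C5 and O9-C8. They join the two molecules into the ring of `CC(=O)[C@@H:4]1[CH:5]=[C:8](Cc2cccnc2)[O:9][N:2]1C`, where N2 is bonded to C4, to O9 and to its methyl group, and neither N2 nor O9 carries a formal charge. C4-N2 drops to a single bond. C5-C8 is drawn triple on the left and double on the right, and it is the one double bond in the new ring. N2-O9 is drawn single on both sides. The carbonyl group stays on C4 and the methylene group stays on C8. The optimised transition state has the carbonyl group on C4 s-trans: its oxygen stands on the side of its bond to C4 away from the double bond C4-N2.

Unless something else is named, an energy here is an electronic energy at B3LYP-D3(BJ)/def2-SVP in the gas phase and a barrier is counted from the complex of the two partners. Bond orders are Wiberg bond orders in the IAO basis and charges are IAO charges.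

With the atoms named, where along the path does the transition state lie? 39% of the stretch of the path in which the bonds change lies before the transition state. For C4-C5 and O9-C8, the point at 39% of the stretch of the path in which the bonds change has an electronic energy at B3LYP-D3(BJ)/def2-SVP in the gas phase of 15.2 kcal/mol above the complex of the two partners, with 2.15 Å for C4-C5 (bond order 0.35), 2.13 Å for O9-C8 (0.30).

How high is the barrier to reach that point? The calculation gives a 15.2 kcal/mol barrier in electronic energy above the complex of the two partners at B3LYP-D3(BJ)/def2-SVP in the gas phase. Beside it stands a 17.2 kcal/mol barrier in electronic energy above the complex of the two partners at ωB97M-V/def2-TZVP//B3LYP-D3(BJ)/def2-SVP in the gas phase.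

And how far have the bond changes come at the transition state? Judged by how far the bond changes have come at the transition state, 32% on average (under 40% early, over 60% late), the transition state is early; the per cent of the stretch says where it lies on the way, which is another measure. Along the path the bonds change in one stage.

Back to C4-C5 and O9-C8: the point at 98% of the stretch of the path in which the bonds change has an electronic energy at B3LYP-D3(BJ)/def2-SVP in the gas phase of 31.3 kcal/mol below the complex of the two partners, with 1.56 Å for C4-C5 (bond order 0.95), 1.47 Å for O9-C8 (0.95). The path goes on beyond the point at 98% of that stretch: the energy there is still 8.7 kcal/mol above the minimum at the product end of the path. The step has a reaction energy that comes to -40.0 kcal/mol in electronic energy between the minima at the two ends of the path at B3LYP-D3(BJ)/def2-SVP in the gas phase.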